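`CC(C)[N+:4](=[CH2:1])[B-:6](F)(F)[CH2:8]/[CH:2]=[CH:7]/C>>CC(C)[N:4]([CH2:1][C@H:7](C)[CH:2]=[CH2:8])[B:6](F)F`

`COC[N+:4](=[CH2:1])[B-:6](F)(F)[CH2:8]/[CH:2]=[CH:7]/C>>COC[N:4]([CH2:1][C@H:7](C)[CH:2]=[CH2:8])[B:6](F)F`

The two reactions shown share their class: either one, taken from left to right as drawn, is a transfer of the allyl group from boron to the imine carbon within the adduct of an allylborane with an imine, over a ring of six, giving an aminoborane.

The single change between the two structures is the group on N4: the isopropyl member carries an isopropyl group there, the methoxymethyl member a methoxymethyl group. On the left-hand side of each reaction stands one adduct with a formal positive charge on N4 and a formal negative charge on B6. In it, N4 is doubly bonded to the methylene end C1 and singly bonded to B6, and B6 holds a chain that runs from C8 through C2 to C7, with a methyl group on C7. On the right-hand side stands one uncharged aminoborane, in which C7 bears the methyl group and a vinyl group made up of C2 and C8. The right-hand side has the new bond C7-C1, and C8-B6 is lost; C7-C2 drops to a single bond, C2-C8 rises to a double bond, and N4-C1 drops to a single bond. On both sides of both reactions the varied group is bonded directly to N4, an atom whose bond to C1 changes, and it stands next to C1 and B6. The oxygen of the methoxymethyl group lies one carbon away from N4.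

The reaction energies compared come from the single level B3LYP-D3(BJ)/def2-SVP, for the gas phase; structures are not part of the comparison: reactants and products are those of B3LYP-D3(BJ)/def2-SVP, and so are the harmonic frequencies; reaction energies are ranked with their signs, the more negative being the lower, and not ranked at 1.0 kcal/mol or less apart; both reaction energies are defined alike: the difference between the reactant and the product, each at its lowest located minimum, with the left-hand side subtracted; each free energy is that of ideal gases at 1 atm and 298.15 K. The isopropyl member's reaction energy in electronic energy amounts to -22.3 kcal/mol, the methoxymethyl member's to -27.9 kcal/mol: a difference of 5.6 kcal/mol, and the methoxymethyl member lies lower. The isopropyl member has a reaction energy of -20.4 kcal/mol in free energy, the methoxymethyl member one of -24.6 kcal/mol; the methoxymethyl member's reaction energy is the lower of the two, by 4.2 kcal/mol. The methoxymethyl member's reaction energy less the isopropyl member's equals the energy of an exchange on paper, in which the methoxymethyl member's reaction runs forwards and the isopropyl member's backwards. Between electronic energy and free energy the shifts in reaction energy are +1.9 kcal/mol for the isopropyl member, +3.3 kcal/mol for the methoxymethyl member; the difference was -5.6 kcal/mol and becomes -4.2 kcal/mol: a change of 1.4 kcal/mol. Within the class (182 counted pairs from 134 reactions), the median shift of a reaction energy is 1.7 kcal/mol in size, the median change of a difference 0.5 kcal/mol; eight in ten differences change by 0.9 kcal/mol or less; for the 102 pairs that can be ranked in electronic energy, the ranking in free energy is the same in 87, reversed in none and too close to call in 15; this pair is one of the pairs counted for the class. On a further pair from this class, no correction is applied: the difference in electronic energy is taken over in free energy, and eight times out of ten that misses by 0.9 kcal/mol or less; the lower member stays the lower in 87 of 102 pairs that can be ranked; for a single reaction energy the median shift is 1.7 kcal/mol: at least twice a difference's 0.5 kcal/mol; the 0.9 kcal/mol reflects how the differences scatter, not how accurate the harmonic treatment is. The rule, applied to this pair, misses by 1.4 kcal/mol, outside the 0.9 kcal/mol allowed; and the methoxymethyl member keeps the lower reaction energy from electronic energy to free energy.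

How often such an estimate holds was counted on some computed cases of the class; for further cases it may hold less often.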